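Look at the step as drawn, everyone: `CCC[c:7]1[n:10][n:3][cH:4][n:9][n:11]1.CO[C:8]#[CH:5]>>CCC[C@:7]12[N:10]=[N:3][C@H:4]([N:9]=[N:11]1)[CH:5]=[C:8]2OC`. The first molecule is a six-membered ring of four nitrogens and two carbons. What sits on its two carbons? C7 carries the propyl group and C4 carries a hydrogen. Each has two ring nitrogens beside it: N10 and N11 at C7, N3 and N9 at C4. In the alkyne, C8 carries the methoxy group through its oxygen, and C5 is the terminal carbon with its hydrogen.

Now follow the labels. Two bonds form, C7-C8 and C4-C5, and they bridge the ring across C7 and C4. In the product, N10-N3 and N11-N9 each rises to a double bond, while C7-N10, C7-N11, N3-C4 and N9-C4 each drops to a single bond. C8-C5 is drawn as a double bond there, with the methoxy group on C8.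

The step drawn here, read from left to right, is a Diels-Alder reaction of an azine with an alkyne.

How high is the barrier of this step? And what do you actually mean when you say "the barrier"? What follows is electronic energy at ωB97M-V/def2-TZVP on geometries from B3LYP-D3(BJ)/def2-SVP in the gas phase, with each barrier counted from the separated molecules, wherever nothing else is named. On that footing, the step has a barrier of 17.2 kcal/mol in electronic energy above the separated molecules at ωB97M-V/def2-TZVP//B3LYP-D3(BJ)/def2-SVP in the gas phase.

What happens when vibrations enter the count? Zero-point energy is the vibrational energy that a molecule keeps even in its ground state. Counting it brings you to a barrier of 18.1 kcal/mol in electronic energy with zero-point energy above the separated molecules at ωB97M-V/def2-TZVP//B3LYP-D3(BJ)/def2-SVP in the gas phase. The barrier, counted from the separated molecules, moves by 0.9 kcal/mol when electronic energy with zero-point energy takes the place of electronic energy at B3LYP-D3(BJ)/def2-SVP in the gas phase: the two values count as about the same.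

Now take enthalpy, which gives a barrier of 17.5 kcal/mol in enthalpy above the separated molecules at ωB97M-V/def2-TZVP//B3LYP-D3(BJ)/def2-SVP in the gas phase. The barrier, counted from the separated molecules, moves by 0.3 kcal/mol when enthalpy takes the place of electronic energy at B3LYP-D3(BJ)/def2-SVP in the gas phase: the two values count as about the same.

And free energy? Here you meet a barrier of 31.4 kcal/mol in free energy (harmonic, 1 atm) above the separated molecules at ωB97M-V/def2-TZVP//B3LYP-D3(BJ)/def2-SVP in the gas phase. The barrier, counted from the separated molecules, rises by 14.2 kcal/mol when free energy (harmonic, 1 atm) takes the place of electronic energy at B3LYP-D3(BJ)/def2-SVP in the gas phase.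

What about the low modes? Treat them another way and you find a barrier of 31.5 kcal/mol in free energy (low modes after Grimme, 1 atm) above the separated molecules at ωB97M-V/def2-TZVP//B3LYP-D3(BJ)/def2-SVP in the gas phase. The barrier, counted from the separated molecules, rises by 14.3 kcal/mol when free energy (low modes after Grimme, 1 atm) takes the place of electronic energy at B3LYP-D3(BJ)/def2-SVP in the gas phase.

Then there is the standard state. Change it and you find a barrier of 29.5 kcal/mol in free energy (harmonic, 1 M) above the separated molecules at ωB97M-V/def2-TZVP//B3LYP-D3(BJ)/def2-SVP in the gas phase. With the low modes treated the other way, you find a barrier of 29.6 kcal/mol in free energy (low modes after Grimme, 1 M) above the separated molecules at ωB97M-V/def2-TZVP//B3LYP-D3(BJ)/def2-SVP in the gas phase.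

What does the level of theory do? Level after level on the same structures (the saddle point and the minima on both sides, from B3LYP-D3(BJ)/def2-SVP), the barrier in electronic energy above the separated molecules in the gas phase reads 13.0 kcal/mol at B3LYP-D3(BJ)/def2-SVP, 11.8 kcal/mol at B3LYP-D3(BJ)/6-31G(d), 16.3 kcal/mol at B3LYP-D3(BJ)/def2-TZVP, 13.0 kcal/mol at PBE0-D3(BJ)/def2-TZVP and 17.2 kcal/mol at ωB97M-V/def2-TZVP. Take the geometry's own level as your reference and step through the others one at a time. First, from B3LYP-D3(BJ)/def2-SVP to B3LYP-D3(BJ)/6-31G(d)//B3LYP-D3(BJ)/def2-SVP the barrier, counted from the separated molecules, falls by 1.2 kcal/mol; both barriers are in electronic energy in the gas phase. Then, from B3LYP-D3(BJ)/def2-SVP to B3LYP-D3(BJ)/def2-TZVP//B3LYP-D3(BJ)/def2-SVP the barrier, counted from the separated molecules, rises by 3.3 kcal/mol; both barriers are in electronic energy in the gas phase. Finally, from B3LYP-D3(BJ)/def2-SVP to PBE0-D3(BJ)/def2-TZVP//B3LYP-D3(BJ)/def2-SVP the barrier, counted from the separated molecules, moves by 0.0 kcal/mol: the two values count as about the same; both barriers are in electronic energy in the gas phase.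

Where does the step lead? The step has a reaction energy that comes to -40.5 kcal/mol in electronic energy between the minima at the two ends of the path at B3LYP-D3(BJ)/def2-SVP in the gas phase. The path shows a reaction energy that comes to -42.6 kcal/mol in electronic energy between the minima at the two ends of the path at ωB97M-V/def2-TZVP//B3LYP-D3(BJ)/def2-SVP in the gas phase.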